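Student: When someone quotes the barrier of this rearrangement, which number do they mean?

Tutor: Let us begin with the drawn structures. The reactant is `CC(C)(C)O[C:6]([O:8][CH2:7][CH:2]=[CH2:1])=[CH2:9]`. C6 carries a tert-butoxy group, a methylene end C9 through a double bond, and O8. O8 is joined to C7, and C7 to the vinyl pair C2 and C1, which bears nothing but hydrogen. On the way to `CC(C)(C)O[C:6](=[O:8])[CH2:9][CH2:1][CH:2]=[CH2:7]` the bond C9-C1 forms and O8-C7 breaks. C6-O8 rises to a double bond, and so does C7-C2. C9-C6 drops to a single bond, and so does C2-C1. The reacting atoms make a ring of six at the transition state, and the path studied is the boat.

From the structures alone, the forecaster reasoned that the tert-butoxy group on C6 would feed electron density into the changing system and would bring the barrier below that of a plain allyl vinyl ether. It expected no further help from the bare allyl part. The forecaster thought the boat should cost extra over a chair, and it reasoned that this penalty had to be added on top. For the reaction energy, the forecaster argued that trading a carbon-carbon double bond for an ester carbonyl should release energy, though it thought the reactant would give up some stabilisation of its own.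

Now a convention is needed: the level is ωB97M-V/def2-TZVP//B3LYP-D3(BJ)/def2-SVP in the gas phase and the energies are given in electronic energy, unless something else is named; a barrier is counted from the reactant at its lowest located minimum. In that convention the calculation gives a barrier in electronic energy above the reactant at its lowest located minimum at ωB97M-V/def2-TZVP//B3LYP-D3(BJ)/def2-SVP in the gas phase that comes to 27.7 kcal/mol. On the height of the saddle point, the blind forecast of 28.0 kcal/mol for the barrier in electronic energy above the reactant at its lowest located minimum at ωB97M-V/def2-TZVP//B3LYP-D3(BJ)/def2-SVP in the gas phase came out 0.3 kcal/mol too high, which counts as a hit. The blind forecast of -24.0 kcal/mol for the reaction energy in electronic energy between the separate, relaxed molecules of the two sides at ωB97M-V/def2-TZVP//B3LYP-D3(BJ)/def2-SVP in the gas phase came out 12.4 kcal/mol too high.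

The starting point of the count is one thing that can be varied. The path itself ends in a minimum on the reactant side, and counting from there we find a barrier in electronic energy above the minimum at the reactant end of the path at ωB97M-V/def2-TZVP//B3LYP-D3(BJ)/def2-SVP in the gas phase that comes to 26.6 kcal/mol.

Next, the level of theory: keeping the structures of the saddle point and of the minima on both sides as B3LYP-D3(BJ)/def2-SVP gave them, the barrier in electronic energy above the reactant at its lowest located minimum in the gas phase is 22.5 kcal/mol at B3LYP-D3(BJ)/def2-SVP, 23.1 kcal/mol at B3LYP/6-31G(d), 28.2 kcal/mol at M06-2X/6-31G(d), 28.8 kcal/mol at M06-2X/def2-TZVP and 27.7 kcal/mol at ωB97M-V/def2-TZVP. As shifts, set against B3LYP-D3(BJ)/def2-SVP, B3LYP/6-31G(d)//B3LYP-D3(BJ)/def2-SVP moves the barrier, counted from the reactant at its lowest located minimum, by 0.6 kcal/mol, which counts as about the same, both in electronic energy in the gas phase. Changing the functional, set against B3LYP-D3(BJ)/def2-SVP, M06-2X/6-31G(d)//B3LYP-D3(BJ)/def2-SVP raises the barrier, counted from the reactant at its lowest located minimum, by 5.7 kcal/mol, both in electronic energy in the gas phase. With the triple-zeta basis, set against B3LYP-D3(BJ)/def2-SVP, M06-2X/def2-TZVP//B3LYP-D3(BJ)/def2-SVP raises the barrier, counted from the reactant at its lowest located minimum, by 6.3 kcal/mol, both in electronic energy in the gas phase.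

The surroundings remain. For acetonitrile, going from the gas phase to the SMD (solvation model based on density) continuum model of acetonitrile at B3LYP-D3(BJ)/def2-SVP, in electronic energy, moves the barrier, counted from the reactant at its lowest located minimum, by 0.1 kcal/mol, which counts as about the same. For toluene, going from the gas phase to the SMD (solvation model based on density) continuum model of toluene at B3LYP-D3(BJ)/def2-SVP, in electronic energy, moves the barrier, counted from the reactant at its lowest located minimum, by 0.3 kcal/mol, which counts as about the same.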